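At the saddle point of `O=C(C(F)(F)F)/[CH:9]=[S+:2]/[O-:7].CS[CH:4]=[CH2:5]>>CS[C@H:4]1[C@@H:9](C(=O)C(F)(F)F)[S:2][O:7][CH2:5]1`, the reacting atoms form a ring of five atoms: C9, S2, O7, C5 and C4. The step drawn here, read from left to right, is a 1,3-dipolar cycloaddition of a sulfine (a thiocarbonyl oxide) to an alkene. This sulfine has two forms, and this step starts from the one with the larger group on carbon across from the oxygen; its barrier and reaction energy count from that form alone.

The drawn structures show what has to change. In the sulfine `O=C(/[CH:9]=[S+:2]/[O-:7])C(F)(F)F`, S2 stands in the middle, doubly bonded to C9 and singly bonded to O7, with a formal positive charge on S2 and a formal negative charge on O7. C9 carries a hydrogen and a carbonyl group that bears the trifluoromethyl group. In the alkene `[CH2:5]=[CH:4]SC`, C4 carries the methylthio group and C5 is a methylene end. Two bonds form, C9-C4 and O7-C5. C9-S2 drops to a single bond, and C4-C5 drops to a single bond. The formal charges are gone in the product `CS[C@@H:4]1[CH2:5][O:7][S:2][C@@H:9]1C(=O)C(F)(F)F`, where S2 is joined to C9 and O7 by single bonds. The saddle point has the endo shape, and in it the carbonyl group on C9 is s-cis to the reacting C9-S2 double bond.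

The saddle point and the minima on both sides were optimised at B3LYP-D3(BJ)/def2-SVP in the gas phase, and each other level named here is a single point on those geometries. How high is the barrier, what is the reaction energy, and how far do these numbers differ from level to level?

For what follows, energies are given in electronic energy at B3LYP-D3(BJ)/def2-SVP in the gas phase and a barrier is counted from the separated molecules, unless something else is named. The geometry's own level places before this step a barrier of 0.9 kcal/mol above the separated molecules, in electronic energy at B3LYP-D3(BJ)/def2-SVP in the gas phase. The step as a whole comes with a reaction energy that comes to -41.8 kcal/mol between the separate, relaxed molecules of the two sides, in electronic energy at B3LYP-D3(BJ)/def2-SVP in the gas phase. What happens to the barrier when the count starts from the two molecules already in contact? From the complex, the step has a barrier of 14.1 kcal/mol above the complex of the two partners, in electronic energy at B3LYP-D3(BJ)/def2-SVP in the gas phase. Counted from the complex of the two partners the barrier in electronic energy at B3LYP-D3(BJ)/def2-SVP in the gas phase is 13.2 kcal/mol higher than counted from the separated molecules. One caution: in a basis of this size each partner borrows the other's basis functions once the two are close, which lowers the complex and the transition state by a few kcal/mol against the separated molecules (basis-set superposition).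

What do the other levels make of these structures? The next name is B3LYP/def2-SVP, which lacks the dispersion term of the geometry's own level. The calculation places before the step a barrier of 11.3 kcal/mol above the separated molecules, in electronic energy at B3LYP/def2-SVP//B3LYP-D3(BJ)/def2-SVP in the gas phase. The step as a whole then comes with a reaction energy that comes to -31.3 kcal/mol between the separate, relaxed molecules of the two sides, in electronic energy at B3LYP/def2-SVP//B3LYP-D3(BJ)/def2-SVP in the gas phase. At B3LYP-D3(BJ)/def2-SVP, in electronic energy, the D3(BJ) dispersion term lowers the barrier, counted from the separated molecules, by 10.4 kcal/mol.

The last of the single points places before the step a barrier of 9.8 kcal/mol above the separated molecules, in electronic energy at ωB97X-D/def2-SVP//B3LYP-D3(BJ)/def2-SVP in the gas phase. For the step as a whole the calculation arrives at a reaction energy that comes to -46.2 kcal/mol between the separate, relaxed molecules of the two sides, in electronic energy at ωB97X-D/def2-SVP//B3LYP-D3(BJ)/def2-SVP in the gas phase. Set against B3LYP-D3(BJ)/def2-SVP, ωB97X-D/def2-SVP//B3LYP-D3(BJ)/def2-SVP raises the barrier, counted from the separated molecules, by 8.9 kcal/mol; both barriers are in electronic energy in the gas phase. Outside that comparison, for steps of this kind the more reliable ωB97M-V/def2-TZVP puts the reaction energy about 14 kcal/mol higher than ωB97X-D/def2-SVP does, which would make it about -32 kcal/mol for this step. ωB97M-V/def2-TZVP also gives this step a barrier of 18.1 kcal/mol above the separated molecules.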